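`Clc1ccccc1[C:1](c1ccccc1Cl)=[O+:6][O-:3].[NH3:5]`

The reacting carbon here is C1. As drawn, it carries two phenyl rings, each with a chlorine on the ring carbon adjacent to the one bound to C1, and a double bond to O6. O6 bears a formal positive charge and is joined to the terminal oxygen O3, which bears a formal negative charge. The other partner is ammonia, in which N5 carries H5 and two further hydrogens.

The step as drawn is `Clc1ccccc1[C:1](c1ccccc1Cl)=[O+:6][O-:3].[NH3:5]>>Clc1ccccc1[C:1](c1ccccc1Cl)([O:6][OH:3])[NH2:5]`. As drawn, from left to right, this step is an addition of an N-H bond across a carbonyl oxide.

Reading the two sides against each other, C1-N5 forms, O3-H5 forms and N5-H5 breaks, so H5 passes from nitrogen to the terminal oxygen. C1-O6 drops to a single bond. In the product, C1 bears four single bonds: to the two rings, to N5 and to O6. The two hydrogens that stay on N5 make up an amino group, and the product side shows no formal charges. The rings and their chlorines keep all their bonds on both sides. The drawing leaves open where the transition state stands on the path and how high the climb is.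

Bond orders are Wiberg bond orders in the IAO basis and charges are IAO charges. What follows is electronic energy at B3LYP-D3(BJ)/def2-SVP in the gas phase, with each barrier counted from the complex of the two partners, wherever nothing else is named. Along the path the atoms to watch are C1 and N5, and H5 with its two neighbours N5 and O3. In the calculation, 26% into the stretch of the path in which the bonds change, the electronic energy at B3LYP-D3(BJ)/def2-SVP in the gas phase stands at 6.2 kcal/mol above the complex of the two partners; C1-N5 is 2.19 Å long (bond order 0.25), O3-H5 is 1.86 Å long (0.09), N5-H5 is 1.04 Å long (0.83).

Where does the transition state lie on this path? 46% of the stretch of the path in which the bonds change lies before the transition state. The climb to it comes out as a barrier of 7.5 kcal/mol in electronic energy above the complex of the two partners at B3LYP-D3(BJ)/def2-SVP in the gas phase. Beside it stands a barrier of 6.4 kcal/mol in electronic energy above the complex of the two partners at ωB97M-V/def2-TZVP//B3LYP-D3(BJ)/def2-SVP in the gas phase.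

How far have C1-N5, O3-H5 and N5-H5 moved by that point? At the transition state the three forming and breaking bonds stand, on average, at 25% of their change in bond order; under 40% counts as early and over 60% as late, so it is early; the per cent of the stretch measures something else, the place on the way. Which of the two new bonds has come further at the transition state? C1-N5 is further along than O3-H5 at the transition state. And where does the breaking bond stand against C1-N5? At the transition state, N5-H5 is less advanced than C1-N5. And against O3-H5? N5-H5 and O3-H5 are about equally far along at the transition state.

Do the two bonds at H5 change together or one after the other? Along the path O3-H5 and N5-H5 change together. At what place in the stretch does each of them reach the middle of its change? O3-H5 reaches half of its change at 70% of the stretch of the path in which the bonds change, and N5-H5 reaches half of its change at 70% of that stretch. As for the new bond at C1, C1-N5 reaches half of its change at 52% of that stretch. Along the path the bonds change in one stage.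

For C1, N5, O3 and H5 beyond the saddle point, 50% into the stretch of the path in which the bonds change, the electronic energy at B3LYP-D3(BJ)/def2-SVP in the gas phase stands at 7.4 kcal/mol above the complex of the two partners; C1-N5 is 1.94 Å long (bond order 0.48), O3-H5 is 1.65 Å long (0.17), N5-H5 is 1.07 Å long (0.74). At 50% of that stretch the path is not yet at its end: the energy there lies 32.6 kcal/mol above the minimum at the product end of the path. Next comes a reaction energy of -25.2 kcal/mol in electronic energy between the minima at the two ends of the path at B3LYP-D3(BJ)/def2-SVP in the gas phase.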